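Student: What kind of step is this: `CC(C)(C)[C+]([CH:3]=[CH2:2])/[CH:5]=[CH:8]/F>>CC(C)(C)C1=[CH:5][C@@H:8](F)[CH2:2][CH+:3]1`?

Tutor: Let us take it slowly, starting at the reactant end of the path, with the cation `CC(C)(C)[C+]([CH:3]=[CH2:2])/[CH:5]=[CH:8]/F`. Read it atom by atom. The carbon that carries the positive charge as drawn has no label of its own. It bears a tert-butyl group and two arms. In one arm, C3 is attached to the cationic carbon, and C2 is the methylene end of a vinyl group. In the other arm, C5 is attached to the cationic carbon, and C8 stands at the end and carries the fluorine. Double bonds are drawn at C2-C3 and at C5-C8. So five carbons form an open chain: C2, C3, the cationic carbon, C5 and C8.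

Now go to the other side of the arrow, `CC(C)(C)C1=[CH:5][C@@H:8](F)[CH2:2][CH+:3]1`. The ring in this structure has five atoms. C2 and C8, the two ends of the chain, are joined there, so a ring closes. C8 still bears the fluorine, and C2 is now a methylene group in the ring. The carbon with the tert-butyl group has a double bond to C5, and the positive charge is drawn on C3.

Read the two drawings against each other, bond by bond. C2-C8 forms. C2-C3 drops to a single bond. C5-C8 drops to a single bond.

The step drawn here, read from left to right, is a 4 pi electrocyclic ring closure of a pentadienyl cation.

Two conventions come next, ahead of any energy. The level is B3LYP-D3(BJ)/def2-SVP in the gas phase and the energies are given in electronic energy, unless something else is named; a barrier is counted from the minimum at the reactant end of the path. Bond orders are Wiberg bond orders in the IAO basis. The path has a single stage.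

Now walk along that path, and keep your eye on C2 and C8: at 3% of the stretch of the path in which the bonds change the electronic energy at B3LYP-D3(BJ)/def2-SVP in the gas phase is 3.5 kcal/mol above the minimum at the reactant end of the path, with C2-C8 at 2.66 Å (bond order 0.11).

Where does the transition state lie? The transition state lies at 57% of the stretch of the path in which the bonds change.

How far has the bond change come there? Judged by how far the bond change has come at the transition state, 39% (under 40% early, over 60% late), the transition state is early; the per cent of the stretch says where it lies on the way, which is another measure.

And C2-C8 on its own, at what point of the stretch is it half changed? C2-C8 is half changed at 64% of the stretch of the path in which the bonds change.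

How high is the barrier? The calculation gives a 10.2 kcal/mol barrier in electronic energy above the minimum at the reactant end of the path at B3LYP-D3(BJ)/def2-SVP in the gas phase. Right beside it stands an 8.3 kcal/mol barrier in electronic energy above the minimum at the reactant end of the path at ωB97M-V/def2-TZVP//B3LYP-D3(BJ)/def2-SVP in the gas phase.

Go on along the path, and look at C2 and C8 once again: at 75% of the stretch of the path in which the bonds change the electronic energy at B3LYP-D3(BJ)/def2-SVP in the gas phase is 7.0 kcal/mol above the minimum at the reactant end of the path, with C2-C8 at 1.86 Å (bond order 0.66).

The point at 75% of that stretch is not the path's end: its energy stands 11.6 kcal/mol above the minimum at the product end of the path. For the step as a whole, the calculation has a reaction energy of -4.6 kcal/mol in electronic energy between the minima at the two ends of the path at B3LYP-D3(BJ)/def2-SVP in the gas phase.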